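The two reactants are `[CH2:4]=[CH2:5]` and `N/[C:9](O)=[C:1](\N)O`. In the first, C4 and C5 are joined by a double bond and carry nothing but hydrogen; H4 sits on C4 and H5 on C5. In the second, C9 and C1 are joined by a double bond, and each of them bears one amino group and one hydroxyl group. The products are `[CH:4]#[CH:5]` and `N[CH:9](O)[CH:1](N)O`. Read off the drawings, C5-H5 and C4-H4 break, while C1-H5 and C9-H4 form. The link between C4 and C5 is drawn triple in the product, and the link between C9 and C1 is drawn single there. The reacting atoms close a ring of six atoms at the transition state.

What would one expect from these structures alone? The forecaster reasoned that the two-carbon partner should be a poor source of hydrogen, on the mistaken premise that stripping it should cost much of its multiple bonding; in fact its double bond becomes a triple bond. It reasoned that the amino and hydroxyl groups should make the other double bond reluctant to take up hydrogen. The forecaster concluded that the step should run against the energy gradient, so that the transition state should lie toward the product side. The forecaster argued that both partners are alike at their two ends, so that neither hydrogen should have an advantage. The two transfers were therefore expected to go in step, with the path expected to run in one stage. The forecaster thought that the barrier should be that of a hydrogen loss from an unactivated hydrocarbon, and expected the unfavourable energy balance to add to it.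

Two conventions are needed for following the path: unless something else is named, an energy here is an electronic energy at B3LYP-D3(BJ)/def2-SVP in the gas phase, and a barrier is counted from the complex of the two partners, and bond orders are Wiberg bond orders in the IAO basis.

The place to start is the reactant end of the stretch, where the question is how the four bonds to H5 and H4 stand. In the calculation, 2% into the stretch of the path in which the bonds change, the electronic energy at B3LYP-D3(BJ)/def2-SVP in the gas phase stands at 29.4 kcal/mol above the complex of the two partners; C1-H5 is 1.89 Å long (bond order 0.07), C9-H4 is 1.86 Å long (0.05), C5-H5 is 1.11 Å long (0.88), C4-H4 is 1.08 Å long (0.91).

From here the thing to watch is each hydrogen in turn, with its old bond and its new one. For H5, C5-H5 is half changed at 26% of the stretch of the path in which the bonds change, and C1-H5 is half changed at 26% of that stretch. For H4, C4-H4 is half changed at 49% of that stretch, and C9-H4 is half changed at 50% of that stretch. On the sequence of the two breaking bonds, the blind forecast that the two bonds would change together along the path does not hold: along the path C5-H5 changes before C4-H4.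

Where does the top of the path lie within this stretch? By the computed profile, the transition state comes at 46% of the stretch of the path in which the bonds change. The blind forecast that the transition state would be late holds: judged by how far the bond changes have come, the transition state is late.

The product end remains, and there the same four bonds are to be looked at once again. At that end, 98% into the stretch of the path in which the bonds change, the electronic energy at B3LYP-D3(BJ)/def2-SVP in the gas phase stands at 47.0 kcal/mol above the complex of the two partners; C1-H5 is 1.09 Å long (bond order 0.90), C9-H4 is 1.10 Å long (0.86), C5-H5 is 2.05 Å long (0.03), C4-H4 is 1.78 Å long (0.07). Regarding the form of the profile between the two ends, the blind forecast that the path would run in one stage holds: the path has a single stage.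

Last comes the height of the top. The path itself has a barrier of 66.5 kcal/mol in electronic energy above the complex of the two partners at B3LYP-D3(BJ)/def2-SVP in the gas phase. A single-point energy on the same geometries yields a barrier of 71.8 kcal/mol in electronic energy above the complex of the two partners at ωB97M-V/def2-TZVP//B3LYP-D3(BJ)/def2-SVP in the gas phase. For the path's own value, the blind forecast of 58.0 kcal/mol for the barrier in electronic energy above the complex of the two partners at B3LYP-D3(BJ)/def2-SVP in the gas phase came out 8.5 kcal/mol too low.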